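How does this step run, from the drawn structures up to its barrier? Let us take it slowly and start with the drawing. Here it is: `Fc1cccc([N:9]=[N+:7]=[N-:2])c1.COB(OC)[CH:1]=[CH2:8]>>COB(OC)[C@H:1]1[N:9](c2cccc(F)c2)[N:7]=[N:2][CH2:8]1`. The azide chain runs N9, N7, N2. The aryl ring with its fluorine sits on N9, and N2 at the other end carries no group. In the alkene, the boron with its two methoxy groups sits on C1, and C8 is a bare methylene end.

The step drawn here, read from left to right, is a 1,3-dipolar cycloaddition of an azide to an alkene. Partner A is `[N-:2]=[N+:7]=[N:9]c1cccc(F)c1`, which bears N2, N7 and N9, and partner B is `[CH2:8]=[CH:1]B(OC)OC`, which bears C1 and C8.

Two bonds form, N9-C1 and N2-C8, and these close a ring of five atoms. N7 stands between the two ends of the chain and takes on no new partner. N9-N7 drops to a single bond, and C1-C8 drops to a single bond.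

What would one expect from these structures alone? The forecaster mistook N2 for the most nucleophilic atom of the azide, which is in fact the substituted nitrogen, N9. It reasoned that the empty boron orbital would drain density toward C1 and leave C8 as the electrophilic site. On its mistaken view of the azide, the strongest pairing should then be N2 with C8. The forecaster expected a transition state in which N2-C8 would be further along than N9-C1. For its barrier the forecaster reasoned from azide additions to simple alkenes. It expected boron to take a little off and the aryl group on the azide to add a little back.

Now to the transition state itself. Its geometry has 2.21 Å for N9-C1 and 2.06 Å for N2-C8 at the transition state. The forecast of 2.35 Å for N9-C1 came out 0.14 Å too long, which counts as a hit. The forecast of 2.15 Å for N2-C8 came out 0.09 Å too long, which counts as a hit. For scale, the finished ring has N9-C1 measuring 1.47 Å at the product end of the path and N2-C8 measuring 1.48 Å.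

How far has each bond come? Bond orders are Wiberg bond orders in the IAO basis and charges are IAO charges, at B3LYP-D3(BJ)/def2-SVP. In the calculation, the bond order of N9-C1 at the transition state, 0.29, is smaller than that of N2-C8, 0.41. N9-C1 stands at 31% of its change in bond order at the transition state, and N2-C8 stands at 42% of its change in bond order. The blind forecast that N2-C8 would be further along than N9-C1 at the transition state has the numbers leaning its way: they put N2-C8 ahead, though not by enough on every measure for a firm call.

Where does this point lie between reactant and product? On average the two forming bonds stand at 36% of their change in bond order at the transition state, and the transition state is early. The saddle point has a single imaginary frequency of 345i cm-1, and the path runs in one stage.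

Now to the height. The level is PBE0-D3(BJ)/def2-TZVP//B3LYP-D3(BJ)/def2-SVP in the gas phase, the energies are given in electronic energy and a barrier is counted from the separated molecules, unless something else is named. The climb comes out as a barrier of 12.9 kcal/mol at PBE0-D3(BJ)/def2-TZVP//B3LYP-D3(BJ)/def2-SVP in the gas phase, in electronic energy, above the separated molecules. The blind forecast of 18.5 kcal/mol for the barrier in electronic energy above the separated molecules at PBE0-D3(BJ)/def2-TZVP//B3LYP-D3(BJ)/def2-SVP in the gas phase came out 5.6 kcal/mol too high.

What does it cost, in electronic energy, to bend each partner into shape? Splitting the climb helps here. The 22.6 kcal/mol of electronic energy to distort partner A, the 6.5 kcal/mol of electronic energy to distort partner B and the electronic interaction energy of -20.1 kcal/mol between them add up to the barrier of 9.0 kcal/mol in electronic energy above the separated molecules at B3LYP-D3(BJ)/def2-SVP in the gas phase.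

And where does the step end? It closes with a reaction energy of -31.8 kcal/mol at PBE0-D3(BJ)/def2-TZVP//B3LYP-D3(BJ)/def2-SVP in the gas phase, in electronic energy, between the separate, relaxed molecules of the two sides.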